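The case begins with the drawn structures: `O=S1(=O)NC(NC[CH:6]=[CH2:4])=Nc2ccc(F)cc21.Fc1ccc([C:7]#[N+:8][O-:3])cc1>>O=S1(=O)NC(NC[C@H:6]2[CH2:4][C:7](c3ccc(F)cc3)=[N:8][O:3]2)=Nc2ccc(F)cc21`. In the substrate, a fused ring system bearing a sulfonyl group and a fluorine carries an amino nitrogen. From that nitrogen runs a short chain that closes in a terminal alkene, with C6 as the inner carbon and C4 as the methylene end. The fluorophenyl nitrile oxide has the atoms C7, N8 and O3 in a row, with the aryl ring on C7, a formal positive charge on N8 and a formal negative charge on O3. In the product, C4 is bonded to C7 and C6 is bonded to O3. C4-C6 drops to a single bond. C7 and N8 are joined by a double bond, and N8 and O3 by a single bond. The product holds a new five-membered ring.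

The drawing shows a cycloaddition of a nitrile oxide to a terminal alkene.

The forecaster saw the structures, the changing bonds, the method and the questions, and no number. The forecaster reasoned that both new bonds would form in one step at unequal pace. The forecaster expected C4-C7 to be the shorter of the new bonds at the saddle point, with C6-O3 noticeably longer. For the barrier, the forecaster judged the alkene to be unactivated, and it thought the para-fluorine would barely perturb the nitrile oxide. The forecaster argued that the nitrogen-hydrogen groups and the polar sulfonyl group of the substrate could bind the oxygen and aryl ring of the nitrile oxide. The forecaster thought that this stabilisation would be partly lost at the transition state, so that the barrier should stand above the value for separated partners.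

The origin of energies and geometries is the neural network potential OrbMol v2. The potential approximates ωB97M-V/def2-TZVPD. Energies and geometries both include a correction from a small network taught on related steps at the potential's target DFT level. Barriers count from the complex of both partners, in gas-phase electronic energy.

For the step itself, the computation shows a 22.0 kcal/mol barrier. The blind forecast of 17.0 kcal/mol for the barrier lay 5.0 kcal/mol too low. The energy balance of the step is a -41.1 kcal/mol reaction energy, between the path's two minima. The barrier starts from a single conformer and arrangement of the partners, and a lower one may exist.

The structure of the saddle point comes next. GFN2-xTB gave charges and Wiberg bond orders. The new bonds appear as C4-C7 with a bond order of 0.27 at the saddle point and C6-O3 with a bond order of 0.18. Among the bonds present in the reactants stand C4-C6 with a bond order of 1.69, C7-N8 with a bond order of 2.08 and N8-O3 with a bond order of 1.35. As for charge, the substrate has given up electron density at the saddle point, and the fluorophenyl nitrile oxide has taken up electron density at the saddle point.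

For comparison, the ring of the product has C4-C7 measuring 1.50 Å at the product end of the path and C6-O3 measuring 1.44 Å at the path's product end. Now the lengths at the transition state. Here the computation returns C4-C7 measuring 2.16 Å in the transition structure. The forecast of 2.23 Å for C4-C7 ended up 0.07 Å too long. Its counterpart comes in with C6-O3 measuring 2.30 Å at the saddle. The guess of 2.40 Å for C6-O3 turned out 0.10 Å too long. Not drawn is a hydrogen bond at the start, from a hydrogen on nitrogen of the substrate to O3. Not drawn is a hydrogen bond at the start and at the saddle point, from another hydrogen on nitrogen of the substrate to O3.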